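`[H]/N=[C:2]([C:4](C)=O)/[C:5](O)=[CH:9]/O`

Start with the ring of four atoms in which the bonds change at the saddle point: C2, C4, C9 and C5. You can trace it yourself in the reactant `[H]/N=[C:2]([C:4](C)=O)/[C:5](O)=[CH:9]/O`. C2 is the imine carbon; it bears the acetyl carbon C4 on one side and C5 on the other. C5 carries a hydroxyl group and is drawn with a double bond to C9, which holds a hydroxyl group of its own.

What happens to the acetyl group? It moves along the chain. C2-C4 breaks, and C4-C9 forms, so the acetyl carbon ends up on the carbon two places along from where it began. Look now at the product `C[C:4](=O)[CH:9](O)[C:5](O)=[C:2]=N`. C5-C9 drops to a single bond, and C5-C2 rises to a double bond. C2 is then doubly bonded on both sides, to C5 and to nitrogen. The hydroxyl groups stay where they were, and so does the methyl group on C4.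

Where do the geometries come from? The saddle point and the minima on both sides of it were optimised at B3LYP-D3(BJ)/def2-SVP in the gas phase. Every further level is a single point on those structures.

Two questions are open. How high is the climb to this four-atom arrangement? And how much does the answer depend on the level you ask? Before any energy, take down the convention: what follows is electronic energy at B3LYP-D3(BJ)/def2-SVP in the gas phase wherever nothing else is named, with each barrier counted from the minimum at the reactant end of the path.

For the climb, the optimisation level yields a 69.4 kcal/mol barrier in electronic energy above the minimum at the reactant end of the path at B3LYP-D3(BJ)/def2-SVP in the gas phase. And where does the path end? The product side lies at a 10.1 kcal/mol reaction energy in electronic energy between the minima at the two ends of the path at B3LYP-D3(BJ)/def2-SVP in the gas phase.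

Now take the other levels by name, one at a time. The next one returns a 74.0 kcal/mol barrier in electronic energy above the minimum at the reactant end of the path at M06-2X/def2-TZVP//B3LYP-D3(BJ)/def2-SVP in the gas phase. Set against the geometry's own level, in electronic energy in the gas phase, the change from B3LYP-D3(BJ)/def2-SVP to M06-2X/def2-TZVP//B3LYP-D3(BJ)/def2-SVP raises the barrier, counted from the minimum at the reactant end of the path, by 4.6 kcal/mol. For the ends of the path you get an 8.4 kcal/mol reaction energy in electronic energy between the minima at the two ends of the path at M06-2X/def2-TZVP//B3LYP-D3(BJ)/def2-SVP in the gas phase.

Then the last level on our list. Here the single points come to a 72.3 kcal/mol barrier in electronic energy above the minimum at the reactant end of the path at ωB97M-V/def2-TZVP//B3LYP-D3(BJ)/def2-SVP in the gas phase. Between the two minima this means an 8.1 kcal/mol reaction energy in electronic energy between the minima at the two ends of the path at ωB97M-V/def2-TZVP//B3LYP-D3(BJ)/def2-SVP in the gas phase. And the shift? Write it beside the other one: in electronic energy in the gas phase, the change from B3LYP-D3(BJ)/def2-SVP to ωB97M-V/def2-TZVP//B3LYP-D3(BJ)/def2-SVP raises the barrier, counted from the minimum at the reactant end of the path, by 2.9 kcal/mol.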